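In `O=[C:8]=[CH:9]Cl.C[C:1]1=[CH:6]C1>>C[C@:1]12C[C@H:6]1[C@H:9](Cl)[C:8]2=O`, C9-C6 forms and C8-C1 forms, and no bond breaks outright. C9-C8 drops to a single bond, and C1-C6 drops to a single bond. As drawn, from left to right, this step is a [2+2] cycloaddition of a ketene with an alkene to a cyclobutanone.

The ketene is `O=[C:8]=[CH:9]Cl`. Its heavy-atom chain runs from the oxygen atom to C8 and on to C9, with a double bond on each side of C8. C8 carries nothing beyond the oxygen atom and C9. C9 carries one chlorine atom and one hydrogen atom.

The alkene is `C[C:1]1=[CH:6]C1`. This molecule is a three-membered ring with a methylene carbon as its third ring atom, and its double bond lies inside the ring. That double bond joins C1 and C6. C1 bears a methyl group, and C6 bears a hydrogen atom. The methylene carbon is bonded to both C1 and C6 and takes part in none of the bonds that change.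

Each partner thus has two different ends, and the drawing pairs them in one definite way. The carbonyl carbon C8 goes to C1, the carbon with the methyl group. C9, the carbon with the chlorine atom, goes to C6, the carbon with the hydrogen atom. Of the four reacting atoms, then, C1 bears the methyl group, C9 the chlorine atom, C8 the oxygen atom and C6 a hydrogen atom alone.

The product is `C[C@:1]12C[C@H:6]1[C@H:9](Cl)[C:8]2=O`. Every atom of the two partners stands in it, six carbon atoms among them. It holds a three-membered ring and a four-membered ring, and the two rings share one bond. That shared bond is C1-C6. The new ring runs from C1 to C6, on to C9, on to C8 and back to C1. The carbon-oxygen double bond at C8 is drawn on both sides of the arrow. In the product C1 is bonded to four carbon atoms: that of the methyl group, the methylene carbon, C6 and C8. C6 keeps its hydrogen atom and C9 keeps both its chlorine atom and its hydrogen atom, with C9 standing next to the carbonyl carbon C8. The product as drawn has a defined configuration at C1, at C6 and at C9.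

How far a bond has come means the share that it has made of its change in Wiberg bond order between the path's two ends; energies are electronic, at B3LYP-D3(BJ)/def2-SVP, in the gas phase, counted from the complex of the two partners. 14.1 kcal/mol up to the saddle point, -53.0 kcal/mol from end to end of the path. The saddle point in numbers: C9-C6 2.83 Å (bond order 0.16) and C8-C1 1.74 Å (bond order 0.58). At the saddle point the two forming bonds have come 38% of their way on the mean; its class, 53 steps computed alike, has a median of 41%, with eight of ten from 26% to 49%: this step lies inside that span. These steps split at their median reaction energy, -28.4 kcal/mol: the more downhill half has its saddle points at a median of 30%, the other half at 47%: in this class the bonds have come less far at the saddle points of the more downhill steps; this step is of the more downhill half. Three classes, computed alike and ordered by their median reaction energies, each with that median and, behind it, the median of how far the bonds have come at its saddle points: 57 steps of the kind a 1,3-dipolar cycloaddition of an azomethine imine to an alkyne: -58.7 kcal/mol, 24%; this step's own class, 53 steps: -28.4 kcal/mol, 41%; 67 steps of the kind a [1,7]-sigmatropic hydrogen shift: -3.7 kcal/mol, 49%. Of every 100 steps of this step's class 0 have the bond in C9-C6's place further along at the saddle point, 100 the one in C8-C1's place, and in 0 the two are level or no call can be made; in this step C8-C1 is the further along. Eight of ten or more of the steps of this step's class keep within 15 points of its median; allow for as much on a next step of the class; less far the more downhill that next step is.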